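Let us put the step on the board: `c1coc([C:2]([O:1][CH2:7][CH:3]=[CH2:8])=[S:9])n1>>c1coc([C:2](=[O:1])[S:9][CH2:8][CH:3]=[CH2:7])n1`. On the left, C2 holds O1 by a single bond and S9 by a double bond, and it also carries a ring. That ring is five-membered, with one oxygen and one nitrogen flanking the carbon attached to C2. O1 bears an allyl group, with C7 as the methylene on oxygen, C3 in the middle and C8 at the terminal end. On the right, the allyl group sits on S9 through C8.

Reading across the arrow, we see that S9-C8 forms and O1-C7 breaks. C2-O1 rises to a double bond and S9-C2 drops to a single bond. C7-C3 rises to a double bond and C3-C8 drops to a single bond. At the saddle point the six atoms O1, C2, S9, C8, C3 and C7 form a chair-shaped ring.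

As drawn, from left to right, this step is a concerted [3,3] rearrangement of an O-allylic thiono compound to the S-allylic thiolo compound.

What should we look for before any numbers? From the structures one would expect the step to run downhill. The forecaster reasoned that sulfur would form poor pi bonds to carbon and that oxygen would form excellent ones. A carbonyl plus a carbon-sulfur single bond should then outweigh a thiocarbonyl plus a carbon-oxygen single bond. The forecaster assumed that the ring on C2 would stabilise both sides to a similar degree.

And the climb? The forecaster expected the polarisable sulfur to engage the allyl end early. The ring on C2 should accept some density in a slightly polarised transition state. That should lower the cost against an all-carbon version, but the forecaster judged the partly broken carbon-oxygen bond to be still strong.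

We are ready for numbers. The level is ωB97M-V/def2-TZVP//B3LYP-D3(BJ)/def2-SVP in the gas phase and the energies are given in electronic energy, unless something else is named; a barrier is counted from the reactant at its lowest located minimum. For the chair saddle point, the calculation gives a 31.4 kcal/mol barrier in electronic energy above the reactant at its lowest located minimum at ωB97M-V/def2-TZVP//B3LYP-D3(BJ)/def2-SVP in the gas phase. The blind forecast of 26.0 kcal/mol for the barrier in electronic energy above the reactant at its lowest located minimum at ωB97M-V/def2-TZVP//B3LYP-D3(BJ)/def2-SVP in the gas phase lies 5.4 kcal/mol under the calculated value.

Now we vary the level of theory, and the barrier in electronic energy above the reactant at its lowest located minimum in the gas phase, always with the saddle point and the minima on both sides as optimised at B3LYP-D3(BJ)/def2-SVP, comes to 28.0 kcal/mol at B3LYP-D3(BJ)/def2-SVP, 29.2 kcal/mol at PBE0-D3(BJ)/def2-TZVP, 34.1 kcal/mol at ωB97X-D/def2-SVP and 31.4 kcal/mol at ωB97M-V/def2-TZVP. Taking the geometry's own level as our reference, going from B3LYP-D3(BJ)/def2-SVP to PBE0-D3(BJ)/def2-TZVP//B3LYP-D3(BJ)/def2-SVP, in electronic energy in the gas phase, raises the barrier, counted from the reactant at its lowest located minimum, by 1.2 kcal/mol. Beside that comparison we write the next one: going from B3LYP-D3(BJ)/def2-SVP to ωB97X-D/def2-SVP//B3LYP-D3(BJ)/def2-SVP, in electronic energy in the gas phase, raises the barrier, counted from the reactant at its lowest located minimum, by 6.1 kcal/mol.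

Last on the board comes the medium. Going from the gas phase to a conductor-like polarizable continuum model of acetonitrile at B3LYP-D3(BJ)/def2-SVP, in electronic energy, lowers the barrier, counted from the reactant at its lowest located minimum, by 2.2 kcal/mol, and going from the gas phase to the SMD (solvation model based on density) continuum model of acetonitrile at B3LYP-D3(BJ)/def2-SVP, in electronic energy, lowers the barrier, counted from the reactant at its lowest located minimum, by 2.2 kcal/mol. We repeat this with the second solvent, and going from the gas phase to a conductor-like polarizable continuum model of toluene at B3LYP-D3(BJ)/def2-SVP, in electronic energy, lowers the barrier, counted from the reactant at its lowest located minimum, by 1.2 kcal/mol, while going from the gas phase to the SMD (solvation model based on density) continuum model of toluene at B3LYP-D3(BJ)/def2-SVP, in electronic energy, lowers the barrier, counted from the reactant at its lowest located minimum, by 1.2 kcal/mol.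

Where does the step lead? We find a -12.6 kcal/mol reaction energy in electronic energy between the minima at the two ends of the path at ωB97M-V/def2-TZVP//B3LYP-D3(BJ)/def2-SVP in the gas phase. The geometry's own level has a -10.2 kcal/mol reaction energy in electronic energy between the minima at the two ends of the path at B3LYP-D3(BJ)/def2-SVP in the gas phase. We also write down a -12.7 kcal/mol reaction energy in electronic energy between the separate, relaxed molecules of the two sides at ωB97M-V/def2-TZVP//B3LYP-D3(BJ)/def2-SVP in the gas phase. The blind forecast of -15.0 kcal/mol for the reaction energy in electronic energy between the separate, relaxed molecules of the two sides at ωB97M-V/def2-TZVP//B3LYP-D3(BJ)/def2-SVP in the gas phase lies 2.3 kcal/mol under the calculated value.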